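Start with the groups around the reacting atoms in `C[C:7](=[CH:5][CH-:4][N+:1](c1cccc(C#N)c1)=[CH2:8])[CH3:3]>>C[C:7](/[CH:5]=[CH:4]\[N:1](c1cccc(C#N)c1)[CH3:8])=[CH2:3]`: the methyl carbon C3 sits on C7, and the methylene carbon C8 sits on the positively charged nitrogen N1. The step drawn here, read from left to right, is a [1,6] shift of hydrogen from a methyl group, cis to the dipole on the far carbon of the vinyl group, to the methylene end of a vinyl azomethine ylide, giving an N-methyl-1-aminodiene.

Left side, walking along the chain: C7 carries C3 and another methyl group, and it is double-bonded to C5. C5 has one hydrogen and a single bond to C4. C4 has one hydrogen and the formal negative charge, and it is bonded to N1. N1 has the formal positive charge, a double bond to C8, and a phenyl ring whose cyano group stands meta to the ring carbon attached to N1. C3 has three hydrogens, H3 among them, and C8 has two.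

Right side: there are no formal charges left anywhere in the molecule. It is an amine, with N1 joined by single bonds to C4, C8 and the aryl ring. C8 is now a methyl group on N1, and C3 is a terminal methylene on C7.

Bond changes: H3-C8 forms and H3-C3 breaks, as H3 passes from C3 to C8. C3-C7 rises to a double bond, and C5-C4 rises to a double bond as well. C7-C5 drops to a single bond, and N1-C8 drops to a single bond. In the product, the C5-C4 double bond is drawn with C7 and N1 cis.

The comparison is of electronic energies in the gas phase; a reaction energy is the difference between the reactant and the product, each at its lowest located minimum; both levels are run on one set of geometries, from B3LYP-D3(BJ)/def2-SVP. From M06-2X/def2-TZVP to ωB97M-V/def2-TZVP this step's reaction energy goes from -30.2 kcal/mol to -31.5 kcal/mol; the shift is -1.3 kcal/mol. Among the 127 steps counted for this class, the shift has a median of -1.7 kcal/mol, eight of ten from -2.6 kcal/mol to -1.0 kcal/mol; this step, one of those counted, lies inside that span. Given a further step of the class, the reaction energy at ωB97M-V/def2-TZVP is estimated as the one at M06-2X/def2-TZVP less 1.7 kcal/mol; 0.9 kcal/mol is the margin, as far as that span reaches from the median; the margin is on the shift between the two levels alone, not on how accurate either level is; 0.9 kcal/mol of margin on a median of 1.7 kcal/mol is more than half: what carries to a further step is the direction of the shift more than its size. Applied to this step, the rule turns -30.2 kcal/mol into -31.9 kcal/mol (less 1.7 kcal/mol); the value computed at ωB97M-V/def2-TZVP is -31.5 kcal/mol, 0.4 kcal/mol away, inside the margin; the rule aside, 1.3 kcal/mol separates the value at M06-2X/def2-TZVP from the value at ωB97M-V/def2-TZVP.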